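Both reactions start from the same dipole, `O=C1CC[N+:4](=[CH2:3])[N-:5]1`, and both join it to an alkene at the same positions. As drawn for the methyl member, the step is `O=C1CC[N+:4](=[CH2:3])[N-:5]1.C[CH:9]=[CH2:2]>>C[C@@H:9]1[CH2:3][N:4]2CCC(=O)[N:5]2[CH2:2]1`. C3-C9 forms and N5-C2 forms, and a ring closes through N4. In the drawing, C3-N4 drops to a single bond, and C9-C2 drops to a single bond.

One thing differs: the group on C9. The methyl member starts from `[CH2:2]=[CH:9]C`, and the methylseleno member starts from `[CH2:2]=[CH:9][Se]C`. The varied group sits directly on an atom of a forming bond, while C2 stays a bare methylene end. What does this one change do to the barrier, to the two new bonds, and to the end of the step?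

The barrier comes first. Unless the sentence names something else, read every energy as electronic energy at ωB97M-V/def2-TZVP on geometries from B3LYP-D3(BJ)/def2-SVP in the gas phase and every barrier as measured from the separated molecules. In the calculation, going from the methyl member to the methylseleno member lowers the barrier in electronic energy above the separated molecules at ωB97M-V/def2-TZVP//B3LYP-D3(BJ)/def2-SVP in the gas phase by 3.2 kcal/mol, from 12.6 kcal/mol to 9.4 kcal/mol.

What happens at the two transition states? The optimised structure is endo for the methyl member and endo for the methylseleno member. The bond to ask about next is C3-C9, on the atom that carries the group, and then N5-C2. The bond orders are of Wiberg's kind, in the IAO basis, at B3LYP-D3(BJ)/def2-SVP. On these bonds, the two members are about the same in the mean share of their change in bond order that the two forming bonds have made, the share of its change in bond order that C3-C9 has made and the share of its change in bond order that N5-C2 has made, all at the transition state.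

Which new bond has come further in the methylseleno member? At the transition state of the methylseleno member, C3-C9 and N5-C2 are about equally far along.

Where on the path do the two saddle points lie? The transition state is early in both members.

How evenly do the two new bonds change? The synchronicity at the transition state of the methyl member, 0.87, is smaller than that at the transition state of the methylseleno member, 0.94.

Where does the step end? The reaction energy in electronic energy between the separate, relaxed molecules of the two sides at ωB97M-V/def2-TZVP//B3LYP-D3(BJ)/def2-SVP in the gas phase for the methylseleno member, -46.3 kcal/mol, is lower than that for the methyl member, -44.5 kcal/mol.

And the barriers from the method that supplied the geometries? The barrier in electronic energy above the separated molecules at B3LYP-D3(BJ)/def2-SVP in the gas phase for the methylseleno member, 5.2 kcal/mol, is lower than that for the methyl member, 7.9 kcal/mol.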